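`N[C:1](O)=[O:2].C[C:4](C)=[CH2:5]`

On the drawing, C1 carries an amino group and a hydroxyl group beside its double bond to O2, while C4 carries two methyl groups beside its double bond to C5, and C5 is a methylene end: `N[C:1](O)=[O:2].C[C:4](C)=[CH2:5]>>C[C:4]1(C)[O:2][C@:1](N)(O)[CH2:5]1`. A carbon-carbon bond forms, a carbon-oxygen bond forms, a carbon-carbon double bond becomes a single bond and a carbon-oxygen double bond becomes a single bond: this pattern the step shares with the other members of its class, steps that start from two molecules, all from a public data set, all recomputed alike. Membership goes by the changing bonds and by which of them share an atom, not by what else the molecules bear; the largest member has 10 non-hydrogen atoms. One molecule, `N[C:1](=[O:2])O`, is carbamic acid, whose one carbon C1 is joined to three heteroatoms and no hydrogen. The other, `[CH2:5]=[C:4](C)C`, is isobutene, an alkene with C4 holding no hydrogen and C5 holding two. Across these two double bonds, C5-C1 forms between the methylene carbon and the acid carbon, and C4-O2 forms between the dimethyl carbon and the carbonyl oxygen. C4-C5 drops to a single bond, and C1-O2 drops to a single bond. At the saddle point, C1, O2, C4 and C5 make up a ring of four atoms. The product, `C[C:4]1(C)[CH2:5][C@@:1](N)(O)[O:2]1`, is an oxetane with a new four-membered ring of one oxygen and three carbons. C1 now bears the amino group, the hydroxyl group, O2 and C5, and is drawn as a stereocentre; C4 bears its two methyl groups, O2 and C5. Counted from the separated molecules: electronic energies, gas phase, geometries from B3LYP-D3(BJ)/def2-SVP throughout. This step's barrier reads 63.1 kcal/mol at B3LYP/def2-SVP and 57.0 kcal/mol at B3LYP-D3(BJ)/def2-SVP, a move by -6.1 kcal/mol. Its class, 193 steps computed alike, has a median of -5.7 kcal/mol for that change, with eight of ten from -7.1 kcal/mol to -4.8 kcal/mol: this step lies inside that span. For a next step computed alike expect the barrier at B3LYP-D3(BJ)/def2-SVP within 1.4 kcal/mol of its barrier at B3LYP/def2-SVP plus the class's median: in the class itself that held for eight of ten or more of the steps. With nothing added this step's barrier at B3LYP/def2-SVP lies 6.1 kcal/mol from the one at B3LYP-D3(BJ)/def2-SVP; the class's median brings it to 57.4 kcal/mol, which is 0.4 kcal/mol off: within the allowance. The 193 steps counted include this step.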